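Question: which bonds change in `C[C@@H:7]1[N:8]=[N:1][CH2:4][CH:5]=[C:3]1C1CC1>>C/[CH:7]=[C:3](\C1CC1)[CH:5]=[CH2:4].[N:8]#[N:1]`, and what barrier does the calculation give for this step at each of two levels?

C7-N8 and C4-N1 have to break, and these are the two bonds lost outright; the other changes, at C7-C3, C5-C4, N1-N8 and C3-C5, are changes of bond order between atoms already bonded in the reactant. As drawn, from left to right, this step is a retro-Diels-Alder loss of dinitrogen from a 3,6-dihydropyridazine to a diene.

The reactant `C[C@@H:7]1[N:8]=[N:1][CH2:4][CH:5]=[C:3]1C1CC1` holds a six-membered ring of C7, N8, N1, C4, C5 and C3. It has two double bonds, N8-N1 and C5-C3. Each nitrogen has one carbon neighbour in this ring: N8 is bonded to C7, and N1 to C4. C7 is a stereocentre that bears a methyl group and one hydrogen. C4 is a methylene carbon, C5 bears one hydrogen, and C3 bears the cyclopropyl group and no hydrogen. The three-membered ring of that group is a bystander as drawn, and every hydrogen stays on its carbon.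

When C7-N8 and C4-N1 break, the six-membered ring opens and the two nitrogens leave as `[N:8]#[N:1]`, with N1-N8 raised to a triple bond. C7-C3 rises to a double bond, C5-C4 rises to a double bond, and C3-C5 drops to a single bond. The product `[CH2:4]=[CH:5]/[C:3](=[CH:7]/C)C1CC1` is an open-chain diene whose two double bonds are joined through C3-C5. C7 is now a trigonal carbon bearing the methyl group and one hydrogen, and C4 is a terminal methylene end.

Electronic energies in the gas phase, barriers from the reactant at its lowest located minimum; both levels on geometries from B3LYP-D3(BJ)/def2-SVP. 9.8 kcal/mol at B3LYP-D3(BJ)/def2-SVP, 8.0 kcal/mol at B3LYP-D3(BJ)/def2-TZVP: this step's barrier moves by -1.8 kcal/mol between the two. Of its class 326 steps are computed alike: for them that move has a median of -1.7 kcal/mol, and eight of ten lie between -2.0 kcal/mol and -1.2 kcal/mol: this step lies inside that span. Add the class's median to a barrier at B3LYP-D3(BJ)/def2-SVP: in eight of ten or more of these steps the sum lay within 0.5 kcal/mol of the barrier at B3LYP-D3(BJ)/def2-TZVP; on a next step of the class allow for as much. For this step the sum is 8.1 kcal/mol and the barrier at B3LYP-D3(BJ)/def2-TZVP 8.0 kcal/mol: 0.1 kcal/mol apart, within the allowance.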